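`OC[C:2](/[CH:4]=[CH:1]/COC[CH:7]=[CH2:8])=[CH2:9]`

Let us start with what is on the board. C2 carries a hydroxymethyl group and the methylene end C9, and it is joined to C4. C4 is double-bonded to C1, so C9, C2, C4 and C1 make up the diene. On C1 hangs a chain of a methylene, an ether oxygen and a second methylene, and that chain ends at C7, which is double-bonded to the terminal carbon C8. We write the whole step out: `OC[C:2](/[CH:4]=[CH:1]/COC[CH:7]=[CH2:8])=[CH2:9]>>OC[C:2]1=[CH:4][C@@H:1]2COC[C@H:7]2[CH2:8][CH2:9]1`.

As drawn, from left to right, this step is an intramolecular Diels-Alder reaction.

Reading the two sides, we see that C1-C7 forms and C9-C8 forms. C4-C2 rises to a double bond, while C1-C4, C2-C9 and C7-C8 each drop to a single bond. The product has a new six-membered carbon ring, and the chain with its oxygen closes a five-membered ring beside it. At the saddle point the ring fusion is trans. We have the saddle point and the minima on both sides as optimised at B3LYP-D3(BJ)/def2-SVP, and every other level is a single point on those geometries.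

What does each other level do to the barrier at this saddle point? How high does each level put it? And what becomes of the reaction energy?

Here the level is B3LYP-D3(BJ)/def2-SVP in the gas phase, energies are told in electronic energy and a barrier is measured from the reactant at its lowest located minimum, save where something else is named. We take the shifts now, beginning with a step away from both the dispersion term and the basis set: from B3LYP-D3(BJ)/def2-SVP to B3LYP/6-31G(d)//B3LYP-D3(BJ)/def2-SVP the barrier, counted from the reactant at its lowest located minimum, rises by 5.5 kcal/mol; both barriers are in electronic energy in the gas phase. For the dispersion term alone, at B3LYP-D3(BJ)/def2-SVP, in electronic energy, the D3(BJ) dispersion term lowers the barrier, counted from the reactant at its lowest located minimum, by 6.4 kcal/mol. With the dispersion term kept and the basis set changed, from B3LYP-D3(BJ)/def2-SVP to B3LYP-D3(BJ)/6-31G(d)//B3LYP-D3(BJ)/def2-SVP the barrier, counted from the reactant at its lowest located minimum, moves by 0.9 kcal/mol: the two values count as about the same; both barriers are in electronic energy in the gas phase. Next on the board, from B3LYP-D3(BJ)/def2-SVP to M06-2X/6-31G(d)//B3LYP-D3(BJ)/def2-SVP the barrier, counted from the reactant at its lowest located minimum, rises by 2.1 kcal/mol; both barriers are in electronic energy in the gas phase. The remaining level comes in the same way: from B3LYP-D3(BJ)/def2-SVP to ωB97X-D/6-311+G(d,p)//B3LYP-D3(BJ)/def2-SVP the barrier, counted from the reactant at its lowest located minimum, rises by 4.4 kcal/mol; both barriers are in electronic energy in the gas phase.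

As for the heights themselves, with the saddle point and the minima on both sides kept as optimised at B3LYP-D3(BJ)/def2-SVP, the barrier in electronic energy above the reactant at its lowest located minimum in the gas phase comes to 23.5 kcal/mol at B3LYP-D3(BJ)/def2-SVP, 29.0 kcal/mol at B3LYP/6-31G(d), 29.9 kcal/mol at B3LYP/def2-SVP, 22.6 kcal/mol at B3LYP-D3(BJ)/6-31G(d), 25.6 kcal/mol at M06-2X/6-31G(d) and 27.9 kcal/mol at ωB97X-D/6-311+G(d,p).

We turn to the two ends of the step. The geometry's own level gives a reaction energy that comes to -34.4 kcal/mol between the reactant and the product, each at its lowest located minimum, in electronic energy at B3LYP-D3(BJ)/def2-SVP in the gas phase. Next we write down a reaction energy that comes to -30.7 kcal/mol between the reactant and the product, each at its lowest located minimum, in electronic energy at B3LYP/6-31G(d)//B3LYP-D3(BJ)/def2-SVP in the gas phase, and beside it a reaction energy that comes to -30.3 kcal/mol between the reactant and the product, each at its lowest located minimum, in electronic energy at B3LYP/def2-SVP//B3LYP-D3(BJ)/def2-SVP in the gas phase. The board also carries a reaction energy that comes to -34.8 kcal/mol between the reactant and the product, each at its lowest located minimum, in electronic energy at B3LYP-D3(BJ)/6-31G(d)//B3LYP-D3(BJ)/def2-SVP in the gas phase. It closes with a reaction energy that comes to -39.9 kcal/mol between the reactant and the product, each at its lowest located minimum, in electronic energy at M06-2X/6-31G(d)//B3LYP-D3(BJ)/def2-SVP in the gas phase, and with a reaction energy that comes to -38.1 kcal/mol between the reactant and the product, each at its lowest located minimum, in electronic energy at ωB97X-D/6-311+G(d,p)//B3LYP-D3(BJ)/def2-SVP in the gas phase.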